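Start with the groups on the reacting atoms, read off the drawing: `C1CC1[C@@H:6]1O[CH2:3][CH:9]=[CH:1]1>>C1CC1[c:6]1o[cH:3][cH:9][cH:1]1.[H][H]`. As drawn, from left to right, this step is a loss of dihydrogen from a five-membered ring (a 1,4-elimination across the ring).

The reactant is a dihydrofuran: a ring of one oxygen and four carbons, running C6, oxygen, C3, C9, C1 and back to C6. C6 carries a cyclopropyl group, one hydrogen (H6), the ring oxygen and C1, and it is a stereocentre as drawn. C3 is a methylene carbon bonded to the same oxygen; one of its two hydrogens is called H3 here, and its remaining bond goes to C9. Each of the two carbons that give up a hydrogen therefore has the ring oxygen on one side and an alkene carbon on the other. The ring double bond sits between C9 and C1, and each of these two carbons bears one hydrogen, which stays where it is. The cyclopropyl group is the only substituent on the ring, and none of its three carbons has a label, so its bonds take no part in the change as drawn.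

Now the changes. The C6-H6 bond breaks, and the C3-H3 bond breaks. The two departing hydrogens are joined as H6-H3 forms, and this new bond is the whole of the second product, `[H][H]`. The ring oxygen stays bonded to the same two carbons. Within the ring, C6-C1 rises to a double bond, C9-C3 rises to a double bond, and C1-C9 drops to a single bond. The product `[cH:9]1[cH:3]o[c:6](C2CC2)[cH:1]1` is a furan: its ring now holds two carbon-carbon double bonds, C6 bears the cyclopropyl group and no hydrogen, and C3 bears one hydrogen.

Counted from the reactant at its lowest located minimum; in this class one molecule passes through the saddle point; all at B3LYP-D3(BJ)/def2-SVP in the gas phase, the geometries and harmonic frequencies too. Zero-point energy is what a molecule's vibrations keep at absolute zero; a barrier takes in its change from starting point to saddle point. In electronic energy 50.5 kcal/mol, with zero-point energy 45.8 kcal/mol: this reaction's correction comes to -4.7 kcal/mol. Four in five of 159 counted reactions of the class show a correction from -5.1 kcal/mol to -4.5 kcal/mol, median -4.6 kcal/mol. A margin of 0.5 kcal/mol around the electronic barrier less 4.6 kcal/mol took in at least four in five of these reactions: keep it for a further reaction. For this reaction the median correction gives 45.9 kcal/mol, the computed barrier 45.8 kcal/mol: a gap of 0.1 kcal/mol, inside the margin.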